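`C=C/[CH:1]=[N+:8](/C)[O-:3].FC(F)(F)OC[C:5]#[CH:9]>>C=C[C@@H:1]1[N:8](C)[O:3][C:5](COC(F)(F)F)=[CH:9]1` is the vinyl member, `C/[CH:1]=[N+:8](/C)[O-:3].FC(F)(F)OC[C:5]#[CH:9]>>C[C@H:1]1[N:8](C)[O:3][C:5](COC(F)(F)F)=[CH:9]1` the methyl member. The pair shown is made of two reactions of a single class: from left to right as drawn, a 1,3-dipolar cycloaddition of a nitrone to an alkyne each time.

Same in both, for my notes: the alkyne on the left-hand side, with C9 as its terminal carbon carrying hydrogen and C5 as the inner carbon carrying the trifluoromethoxymethyl arm, and the nitrone core beside it, where C1 is double-bonded to N8, N8 carries a methyl group and a formal positive charge, and O3 carries a formal negative charge. The right-hand side of each reaction is one neutral molecule, with a ring of five atoms running C1, N8, O3, C5, C9. Two bonds are new there: C1-C9 forms and O3-C5 forms. C1-N8 drops to a single bond. C9-C5 drops from a triple to a double bond, now inside the ring. The formal charges on N8 and O3 are gone. No bond breaks outright. The one changed group is the substituent on C1: the vinyl member has a vinyl group there, the methyl member a methyl group. On both sides it sits directly on C1, an atom whose bonds change: on the left on the carbon of the nitrone double bond, on the right on the ring carbon bonded to N8 and C9.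

What is compared throughout is the electronic reaction energy in the gas phase; reaction energies are ranked with their signs, the more negative being the lower, and not ranked at 1.0 kcal/mol or less apart; both reaction energies are defined alike: the difference between the separate, relaxed molecules of the two sides, with the left-hand side subtracted; the structures of reactants and products were optimised once, at B3LYP-D3(BJ)/def2-SVP, and both levels use them. The vinyl member has a reaction energy of -45.4 kcal/mol at B3LYP-D3(BJ)/def2-SVP, the methyl member one of -51.0 kcal/mol: the methyl member is lower in reaction energy by 5.6 kcal/mol. Taken at B3LYP-D3(BJ)/def2-TZVP, the reaction energy is -38.4 kcal/mol in the vinyl member's case and -43.2 kcal/mol in the methyl member's: the methyl member is lower in reaction energy by 4.8 kcal/mol. Subtracting the vinyl member's reaction energy from the methyl member's gives the energy of a formal exchange: the methyl member's reaction forwards, the vinyl member's backwards. Between B3LYP-D3(BJ)/def2-SVP and B3LYP-D3(BJ)/def2-TZVP the shifts in reaction energy are +7.0 kcal/mol for the vinyl member, +7.8 kcal/mol for the methyl member: the difference goes from -5.6 kcal/mol to -4.8 kcal/mol, a change of 0.8 kcal/mol. From 307 reactions of this class 301 pairs were formed and counted: by size, reaction energies shift by 7.6 kcal/mol in the median and differences change by 0.6 kcal/mol; eight in ten differences change by no more than 1.0 kcal/mol; 193 pairs can be ranked at B3LYP-D3(BJ)/def2-SVP, and at B3LYP-D3(BJ)/def2-TZVP the ranking is unchanged in 177, reversed in none and lost, as too close, in 16; this pair was itself counted. Looking ahead to the next pair of this class, take the difference at B3LYP-D3(BJ)/def2-TZVP to be its value at B3LYP-D3(BJ)/def2-SVP: within 1.0 kcal/mol of that value eight times out of ten; of the 193 ranked pairs the ranking survives in 177; single reaction energies are shifted at least twice as much, 7.6 kcal/mol against 0.6 kcal/mol in the median; agreement between the two settings is counted; the accuracy of either level is a separate matter. This pair's own difference changes by 0.8 kcal/mol between the two settings, within the rule's 1.0 kcal/mol; and the methyl member keeps the lower reaction energy from B3LYP-D3(BJ)/def2-SVP to B3LYP-D3(BJ)/def2-TZVP.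

How often such an estimate holds was counted on some computed cases of the class; for further cases it may hold less often.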